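`C[C:4]#[N+:3][S-:6].C[C:8](C)=[CH:1]CC#N`

Both reactions start from the same molecule, `C[C:4]#[N+:3][S-:6]`, a chain of three atoms with C4 bonded to N3 and N3 bonded to S6. Both use a double bond between C8 and C1, with two methyl groups on C8. Both products are five-membered rings. The reaction of the cyanomethyl member, as drawn, is `C[C:4]#[N+:3][S-:6].C[C:8](C)=[CH:1]CC#N>>C[C:4]1=[N:3][S:6][C@H:1](CC#N)[C:8]1(C)C`. The two ends of the chain add to the two ends of the double bond: C4-C8 forms and S6-C1 forms, in the same step.

One group differs, the group on C1. The cyanomethyl member has the partner `C[C:8](C)=[CH:1]CC#N`, and the cyclopropyl member has `C[C:8](C)=[CH:1]C1CC1`. The change sits directly on a reacting atom: C1 gains the bond to S6. C8, the atom that gains the bond to C4, stands next to it. Three questions are open. How high is the barrier in each member? What happens at the new bond on C1? What happens at the new bond on C8?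

The barrier comes next. Here the level is ωB97M-V/def2-TZVP//B3LYP-D3(BJ)/def2-SVP in the gas phase and the energies are given in electronic energy, unless something else is named; a barrier is counted from the separated molecules. For this pair, going from the cyanomethyl member to the cyclopropyl member raises the barrier in electronic energy above the separated molecules at ωB97M-V/def2-TZVP//B3LYP-D3(BJ)/def2-SVP in the gas phase by 1.7 kcal/mol, from 12.2 kcal/mol to 13.9 kcal/mol.

Now the two transition states, taken one bond at a time. In what follows, charges are IAO charges and bond orders are Wiberg bond orders in the IAO basis, at B3LYP-D3(BJ)/def2-SVP. As for the position on the path, the transition state is early in both members.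

The group stands on C1. The bond to look at is the one that closes on that carbon. How long is S6-C1 in each member when the system passes the saddle point? S6-C1 at the transition state of the cyanomethyl member, 2.69 Å, is shorter than that bond at the transition state of the cyclopropyl member, 2.77 Å.

Then comes the other new bond, the one on the neighbouring carbon, along with the charges on the reacting carbons. How do they compare? The two members are about the same in the C4-C8 distance, the charge on C4, the charge on C8 and the charge on C1, all at the transition state.

S6 remains, the end of the chain that bonds to C1. What charge does it carry in each member? The charge on S6 at the transition state of the cyanomethyl member, 0.01 e, is more positive than that at the transition state of the cyclopropyl member, -0.02 e.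

Where does the step end once both new bonds stand? The reaction energy in electronic energy between the separate, relaxed molecules of the two sides at ωB97M-V/def2-TZVP//B3LYP-D3(BJ)/def2-SVP in the gas phase for the cyanomethyl member, -49.2 kcal/mol, and that for the cyclopropyl member, -49.4 kcal/mol, are about the same.

How does the pair look with the method of the geometries alone? There, the barrier in electronic energy above the separated molecules at B3LYP-D3(BJ)/def2-SVP in the gas phase for the cyclopropyl member, 8.8 kcal/mol, is higher than that for the cyanomethyl member, 7.2 kcal/mol.

Does the S6-C1 distance at the transition state go along with the barrier in this pair?

In this pair the lower barrier in electronic energy above the separated molecules at ωB97M-V/def2-TZVP//B3LYP-D3(BJ)/def2-SVP in the gas phase goes with the shorter S6-C1 distance at the transition state.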